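In `c1cc[c:7]([O:2]/[CH:6]=[N:4]/C2CCC2)cc1>>c1cc[c:7]([N:4](C2CCC2)[CH:6]=[O:2])cc1`, you have one bond to make, C7-N4, and one to break, C7-O2. As drawn, from left to right, this step is a Chapman rearrangement. What stands on the left? An imidate: a phenyl ring joined through its carbon C7 to O2, with O2 bonded to C6 and C6 doubly bonded to N4. At N4 sits a cyclobutyl group, and at C6 a single hydrogen. The phenyl ring has no further substituent. What stands on the right? A tertiary formamide, in which O2 is the carbonyl oxygen on C6 and the phenyl ring and the cyclobutyl group both stand on N4. Each side is a single molecule with no formal charge, and the two are isomers. Where does the phenyl ring end up? C7 is bonded to O2 on the left and to N4 on the right. O2 and N4 are both bonded to C6, so C7 exchanges one partner for another atom attached to that same carbon. How do the bonds at C6 answer that exchange? O2-C6 rises to a double bond, and C6-N4 drops to a single bond. Now count the neighbours. N4 has two neighbours on the left and three on the right, and O2 has two on the left and one on the right.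
For both reaction energies the reactant side's energy is taken off the product side's: a difference between the reactant and the product, each at its lowest located minimum; energies, geometries and harmonic frequencies alike come from B3LYP-D3(BJ)/def2-SVP, gas phase; throughout this class one molecule becomes another. This step's reaction energy is -19.9 kcal/mol in electronic energy and -19.2 kcal/mol with zero-point energy: a correction of +0.7 kcal/mol. Zero-point energy is what vibrations hold even at absolute zero; as many molecules leave as entered, and what changes is how stiff the vibrations are. For the 14,077 computed steps of whatever class in which one molecule becomes another, the largest with 26 non-hydrogen atoms, 0.0 kcal/mol is the median correction, and from -0.9 kcal/mol to +1.8 kcal/mol lie four in five; for a step whose class is not counted, that gives: the electronic reaction energy as it stands, margin 1.8 kcal/mol. The 151 steps counted for this class have their median correction at +0.6 kcal/mol, and four in five of the corrections lie between +0.3 kcal/mol and +0.8 kcal/mol; this step's own correction lies inside that range. On a further step of the class the estimate of the reaction energy with zero-point energy is its electronic reaction energy plus 0.6 kcal/mol, give or take 0.3 kcal/mol, that range's farthest reach from its median; it is the correction's spread that the margin measures: how accurate the reaction energy is at this level is another matter. On this step the coarser rule adds nothing: -19.9 kcal/mol against -19.2 kcal/mol computed, 0.7 kcal/mol apart, inside the coarser rule's margin of 1.8 kcal/mol. The class's rule yields -19.9 kcal/mol plus 0.6 kcal/mol, that is -19.3 kcal/mol, and leaves 0.1 kcal/mol to the computed -19.2 kcal/mol: inside the class's margin of 0.3 kcal/mol; the nearer estimate is the class's.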